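Here is today's problem. Take the rearrangement `[H]/N=[C:7](/C)[O:5][C:4](C)=[C:8]=C>>[H]/N=[C:7](/C)[C:8](=C)[C:4](C)=[O:5]`, in which one molecule gives one molecule. Unless something else is named, an energy here is an electronic energy at B3LYP-D3/TZVP in the gas phase, and a barrier is counted from the reactant as the data set optimised it on its own. The energies are the RGD1 data set's own, at B3LYP-D3/TZVP; the set assigned the saddle point to this reaction with a trained classifier and reports no path followed from it at a DFT level; bond orders and charges are ours, at B3LYP-D3(BJ)/def2-SVP on the data set's geometries. The data set lists this step in the opposite direction: the side told here as the reactant is the one that it lists as the product, and the barrier told here is counted from the data set's own energies of the saddle point and of that side. How high is the barrier, and where does the transition state stand between the two sides?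

Begin with the drawings, as you always do. In the reactant, O5 is the bridge: on one hand it holds C7, the carbon that also carries the imine nitrogen and a methyl group, and on the other hand it holds C4, which carries a methyl group and is one end of an allene. C8 is the middle carbon of that allene, double-bonded to C4 and to a terminal methylene carbon. Now look at the product. C7 keeps its nitrogen and its methyl group, but its third neighbour is now C8, and O5 sits on C4 alone as a carbonyl oxygen.

Which bonds change, then? C7-O5 breaks. C8-C7 forms. Next to these two, C4-C8 drops to a single bond, and C4-O5 rises to a double bond. The double bond from C8 to the methylene carbon is drawn the same on both sides, so you can leave it alone.

What shape does the saddle point have? Count the atoms involved: C7, O5, C4 and C8. C7 leaves one end of the three-atom unit made of O5, C4 and C8 and bonds to the other end, so the reacting atoms close a ring of four.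

How long are the two bonds to C7 in that ring? The calculation gives C7-O5 at 1.76 Å and C8-C7 at 2.05 Å at the transition state.

How much bonding is that? A word on the measure before you read it: bond orders are Wiberg bond orders in the IAO basis and charges are IAO charges, at B3LYP-D3(BJ)/def2-SVP on the data set's geometries. For the two bonds at C7 the calculation gives a bond order of 0.51 for C7-O5 at the transition state and a bond order of 0.38 for C8-C7. What about the two bonds inside the three-atom unit? There it gives a bond order of 1.37 for C4-C8 and a bond order of 1.37 for C4-O5.

How far has each of the bonds at C7 come in its own change? In shares: C7-O5 stands at 49% of its change in bond order, and C8-C7 stands at 38% of its change in bond order. Averaged, on average the two forming and breaking bonds stand at 44% of their change in bond order. On the position of the saddle point between the two sides, the transition state is central.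

Now the height of the climb. The calculation gives a 43.0 kcal/mol barrier in electronic energy at B3LYP-D3/TZVP in the gas phase (above the reactant as the data set optimised it on its own).

And how do the two sides compare in energy? Between them the calculation gives a -23.7 kcal/mol reaction energy in electronic energy at B3LYP-D3/TZVP in the gas phase (between the molecules of the two sides, each as the data set optimised it on its own).

What does the way back cost? For that direction the calculation gives a reverse barrier of 66.7 kcal/mol in electronic energy at B3LYP-D3/TZVP in the gas phase (above the product as the data set optimised it on its own).

Answer: a barrier of 43.0 kcal/mol in electronic energy at B3LYP-D3/TZVP in the gas phase (above the reactant as the data set optimised it on its own); a central transition state.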